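How high is the barrier of this step, and what should I allow for on the next step of its kind?

Start with the groups on the reacting atoms, as drawn: `CCC(=O)[c:1]1[n:4][n:10][cH:6][n:9][n:5]1.[CH:11]#[CH:3]>>CCC(=O)[C@@:1]12[N:4]=[N:10][C@@H:6]([N:9]=[N:5]1)[CH:3]=[CH:11]2`. The step drawn here, read from left to right, is a Diels-Alder reaction of an azine with an alkyne. The azine is a six-membered ring of C1, N4, N10, C6, N9 and N5: four nitrogen atoms and two carbon atoms. C1 carries a propanoyl group, attached through its carbonyl carbon. C6, across the ring from C1, carries a hydrogen. Each of these two ring carbons has two ring nitrogen atoms as neighbours. The alkyne is acetylene, C11 and C3, each with one hydrogen. Two bonds form: C1-C11 and C6-C3. C11-C3 goes from a triple bond to a double bond. C1-N4, C1-N5, N9-C6 and N10-C6 drop to single bonds, while N4-N10 and N5-N9 rise to double bonds. The product is bicyclic: C1 and C6 are bridgeheads linked by three bridges of two atoms each, with the propanoyl group on C1 and a hydrogen on C6.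

Both barriers are electronic energies in the gas phase, counted from the separated molecules, on geometries from B3LYP-D3(BJ)/def2-SVP. Between B3LYP-D3(BJ)/def2-SVP and B3LYP-D3(BJ)/def2-TZVP this step's barrier moves by +2.7 kcal/mol: from 10.0 kcal/mol to 12.7 kcal/mol. The class's own record, 182 steps computed alike: a median move of +3.0 kcal/mol, eight of ten from +2.5 kcal/mol to +4.0 kcal/mol: this step lies inside that span. What carries over to a next step computed alike is the barrier at B3LYP-D3(BJ)/def2-SVP plus the class's median, with an allowance of 1.0 kcal/mol, as an estimate of the barrier at B3LYP-D3(BJ)/def2-TZVP: among the steps counted the allowance covered eight of ten or more. Taken as it is, this step's barrier at B3LYP-D3(BJ)/def2-SVP misses the one at B3LYP-D3(BJ)/def2-TZVP by 2.7 kcal/mol; the sum with the median, 13.0 kcal/mol, is 0.3 kcal/mol off, within the allowance. The 182 steps counted include this step.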